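`CC(=O)[C:9](C)=[N+:3]=[N-:4].FC(F)(F)[C:1]#[CH:2]>>CC(=O)[C@:9]1(C)[N:3]=[N:4][CH:2]=[C:1]1C(F)(F)F`

`C[C:9](c1ccccc1)=[N+:3]=[N-:4].FC(F)(F)[C:1]#[CH:2]>>C[C@@:9]1(c2ccccc2)[N:3]=[N:4][CH:2]=[C:1]1C(F)(F)F`

The two reactions shown share their class: either one, taken from left to right as drawn, is a 1,3-dipolar cycloaddition of a diazo compound to an alkyne.

The same alkyne stands on the left-hand side of both reactions: a carbon-carbon triple bond, C1-C2, with a trifluoromethyl group on C1 and a hydrogen on C2. Its partner in both reactions is a diazo compound in which C9 carries a methyl group and is doubly bonded to N3, and N3 is doubly bonded to the terminal N4; N3 bears a formal positive charge and N4 a formal negative one. The right-hand side of each reaction is a single neutral molecule, with a five-membered ring running through C9, N3, N4, C2 and C1 and closing back to C9. Two bonds form in both reactions: C9-C1 forms, and N4-C2 forms. C9-N3 drops to a single bond, and C1-C2 drops to a double bond. No bond breaks, and the two formal charges are gone. The one group changed from member to member stands on C9: an acetyl group in the acetyl member, bonded through its carbonyl carbon, and a phenyl group in the phenyl member, bonded through a ring carbon. It therefore sits on an atom whose bonds change, on both sides: on the left-hand side on the diazo carbon, on the right-hand side on the ring carbon joined to N3 and C1.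

The same structures, those optimised at B3LYP-D3(BJ)/def2-SVP, are used at both levels; a difference of 1.0 kcal/mol or less is too close to call; above that, the lower reaction energy is the more negative or less positive one; either member's reaction energy is a difference between the separate, relaxed molecules of the two sides: right-hand side less left-hand side; gas phase and electronic energy are common to the four reaction energies.

The acetyl member's reaction energy at B3LYP-D3(BJ)/def2-SVP amounts to -51.6 kcal/mol, the phenyl member's to -54.6 kcal/mol; the difference comes to 3.0 kcal/mol, and the lower value belongs to the phenyl member.

At B3LYP-D3(BJ)/def2-TZVP the reaction energy of the acetyl member is -43.8 kcal/mol and that of the phenyl member -47.7 kcal/mol: a difference of 3.9 kcal/mol, and the phenyl member lies lower.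

On paper, the phenyl member's reaction forwards and the acetyl member's backwards add up to an exchange, whose energy is the phenyl member's reaction energy less the acetyl member's.

The acetyl member's reaction energy shifts by +7.8 kcal/mol between B3LYP-D3(BJ)/def2-SVP and B3LYP-D3(BJ)/def2-TZVP; the phenyl member's shifts by +6.9 kcal/mol; the difference was -3.0 kcal/mol and becomes -3.9 kcal/mol: a change of 0.9 kcal/mol.

For this class the count runs over 566 pairs, which draw on 491 reactions: the median sizes are 5.3 kcal/mol for the shift of a reaction energy and 0.6 kcal/mol for the change of a difference; in eight pairs out of ten the change stays at 1.2 kcal/mol or less; ranking is possible at B3LYP-D3(BJ)/def2-SVP for 448 pairs: at B3LYP-D3(BJ)/def2-TZVP the ranking comes out the same in 390, opposite in 3, too close to call in 55; this pair is one of the pairs counted for the class.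

Looking ahead to the next pair of this class, take the difference as it stands at B3LYP-D3(BJ)/def2-SVP and use that value at B3LYP-D3(BJ)/def2-TZVP: eight pairs out of ten stay within 1.2 kcal/mol; the ranking is kept in 390 of 448 ranked pairs; one reaction energy alone shifts by 5.3 kcal/mol in the median, at least double the 0.6 kcal/mol of a difference; the counts compare one setting with the other and give no verdict on either level.

In this pair the difference changes by 0.9 kcal/mol, within the rule's 1.2 kcal/mol; the phenyl member stays the lower member, at B3LYP-D3(BJ)/def2-SVP and at B3LYP-D3(BJ)/def2-TZVP.

How often such an estimate holds was counted on some computed cases of the class; for further cases it may hold less often.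

The reaction energies are better taken from ωB97M-V/def2-TZVP, which on the same geometries gives -53.7 kcal/mol for the acetyl member and -57.8 kcal/mol for the phenyl member.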